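`[O:2]=[C:4]([NH:1][c:5]1[c:6]2sscc-2n(-c2c(cc(cc2)OC)OC)c1=O)C`
`OC1=C([C:8](=[O:11])[NH:7][c:10]2c(Br)cc(Br)cc2)c2cc(Cl)ccc2S(=O)(N1C)=O`

Next to the axis C4-N1 in case A, `[O:2]=[C:4]([NH:1][c:5]1[c:6]2sscc-2n(-c2c(cc(cc2)OC)OC)c1=O)C`, C4 carries a methyl group and O2, while N1 carries H1 and C5. C5 belongs to a lactam ring, with the lactam carbonyl on one side and C5-C6 on the other; C6 is shared with a dithiole ring, and the lactam nitrogen bears a phenyl ring with two methoxy groups. Next to the axis C8-N7 in case B, `OC1=C([C:8](=[O:11])[NH:7][c:10]2c(Br)cc(Br)cc2)c2cc(Cl)ccc2S(=O)(N1C)=O`, C8 carries O11 and a ring carbon, while N7 carries H7 and C10. That ring carbon belongs to a ring holding a sulfonyl group and a methyl-bearing nitrogen, fused to a chlorinated benzene ring, and a hydroxy group stands on the carbon beside it. C10 belongs to a phenyl ring with one bromine beside C10 and another opposite it. Each axis joins a carbonyl carbon to a nitrogen bearing a single hydrogen. In each the step is a rotation around the bond from carbon to nitrogen in an N-aryl amide. At the carbonyl carbon, a methyl group in case A stands against a ring carbon in case B; at the nitrogen, a lactam carbon stands against a benzene ring carbon. These molecules differ in more than the groups beside the axis. Case A carries the dithiole ring and methoxy groups, and case B the sulfonyl group, chlorine and bromine atoms. Energies and structures are those of OrbMol v2, a neural network potential. C5 and H1 of case A trade places: C5 is on the side of O2 in the starting form, H1 in the final form. At the top of the barrier both groups on N1 of case A lean toward O2, one on each face of the carbonyl plane. The torsion angle O2-C4-N1-H1 of case A moves from about 180° through 63° at the top of the barrier to about 15°. The torsion O2-C4-N1-C5 of case A moves from about 0° through -62° at the top of the barrier to about 175°. C4-N1 of case A moves from 1.36 Å through 1.46 Å at the top of the barrier to 1.38 Å. The sum of the three bond angles at N1 of case A moves from 360° through about 335° at the top of the barrier to 358°. In the starting form C4-O2 of case A is 1.22 Å, at the top of the barrier 1.20 Å, in the final form 1.21 Å. The group joined through C5-N1 of case A turns as well, and the twist about C5-N1 (zero when flat) of case A moves from about 0° through about 40° at the top of the barrier to about 50°. OrbMol v2 imitates ωB97M-V/def2-TZVPD. The second rotation carries its own pair of groups across the carbonyl. H7 and C10 of case B trade places: H7 is on the side of O11 in the starting form, C10 in the final form. At the top of the barrier C8-N7 of case B comes to 1.43 Å; it is 1.37 Å in the starting form and 1.36 Å in the final form. A turn about N7-C10 of case B comes with the motion. The zero is the starting minimum, in gas-phase electronic energy. The two rotations pass through a saddle point 20.4 kcal/mol above the start for case A and a saddle point 15.1 kcal/mol above the start for case B. A single starting conformer stands behind each barrier. The second minimum of case A sits 6.7 kcal/mol above the first, giving a return barrier of case A of 13.7 kcal/mol. One way over the top was found for each molecule, and others may exist. The end of case B lies 1.0 kcal/mol above the start. From case B to case A the barrier goes up by 5.3 kcal/mol.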